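Which bonds have to be made and broken in `C[C:7]1=[C:4](c2ccc(C#N)cc2)[N:3](C)[C:6](=[O:8])[C:2]1=O>>C[C:7](/[C:4](c1ccc(C#N)cc1)=[N:3]/C)=[C:2]=O.[C-:6]#[O+:8]`?

The step drawn here, read from left to right, is a loss of carbon monoxide from a pyrrole-2,3-dione to an imidoylketene.

Two bonds break, N3-C6 and C6-C2, and both of them are bonds to the same carbon, C6. No bond forms between atoms that were unconnected in the reactant. Each remaining change is a change of order between atoms that are already bonded to each other.

Now look at the reactant around those atoms. It has a five-membered ring, and going round it you meet N3, C4, C7, C2 and C6, with C6 joined back to N3. C6 carries O8 as a carbonyl oxygen. C2, its neighbour in the ring, carries a carbonyl oxygen of its own, which gives two adjacent carbonyl groups. C4 and C7 share the one carbon-carbon double bond of the ring. C7 bears a methyl group. C4 bears a phenyl ring with a cyano group at its para position. N3 bears a methyl group, so the nitrogen has three carbon neighbours: that methyl carbon, C4 and C6.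

With both bonds to C6 broken, the five-membered ring is gone and the larger product is an open chain. In that chain N3-C4 rises to a double bond, which gives an imine carbon and nitrogen. C7-C4 drops to a single bond. C2-C7 rises to a double bond, and C2 now has two double bonds, one to C7 and one to its oxygen: this is the ketene end of the molecule. The second product is C6 and O8 alone, where C6-O8 rises to a triple bond, drawn with a formal negative charge on C6 and a formal positive charge on O8.

B3LYP-D3(BJ)/def2-SVP for energies, geometries and harmonic frequencies alike, an ideal gas at 298.15 K and 1 atm; in this class one molecule passes through the saddle point, and barriers count from the reactant at its lowest located minimum.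

From electronic to Gibbs free energy a barrier adds three changes: zero-point energy, thermal enthalpy, and entropy times minus the temperature.

The barrier goes from 50.0 kcal/mol in electronic energy to 44.9 kcal/mol in free energy: by -5.1 kcal/mol.

By itself the entropy term is -2.4 kcal/mol: on one molecule's way to the saddle point, translation and nearly all rotation stay as they were.

176 reactions of the class are counted: their median correction is -4.8 kcal/mol, and four of five run from -5.5 kcal/mol to -4.2 kcal/mol; here it lies inside that range.

A margin of 0.7 kcal/mol around the electronic barrier less 4.8 kcal/mol took in at least four in five of these reactions: keep it for a further reaction.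

Here: 50.0 kcal/mol less 4.8 kcal/mol leaves 45.2 kcal/mol, against 44.9 kcal/mol computed: 0.3 kcal/mol apart, inside the margin.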